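`O=[C:6]=[C:1](Br)Br.C[C:2]#[CH:9]>>C[C:2]1=[CH:9][C:1](Br)(Br)[C:6]1=O`

`CO[C:1](OC)=[C:6]=O.C[C:2]#[CH:9]>>CO[C:1]1(OC)[C:6](=O)[C:2](C)=[CH:9]1`

Read from left to right, both reactions drawn here are of one class: each is a [2+2] cycloaddition of a ketene with an alkyne to a cyclobutenone.

The bromo member and the methoxy member share the alkyne, propyne, and the ketene skeleton. In propyne, C2 carries the methyl group and C9 the terminal hydrogen, and the triple bond C2-C9 joins them. In each ketene, C6 is the carbon doubly bonded to oxygen and also doubly bonded to C1. Two bonds form in both reactions: C1-C9 and C6-C2. No bond breaks outright. C1-C6 drops to a single bond, and C2-C9 drops to a double bond. The one change lies in the substituents on C1: the bromo member carries two bromine atoms there, the methoxy member two methoxy groups, each bound through its oxygen. These substituents sit directly on an atom that gains a bond, and next to C6, which gains one as well. Each product is a cyclobutenone, a four-membered ring holding a ketone and one carbon-carbon double bond. In it, C1 is a saturated ring carbon bearing the two substituents, bonded to the carbonyl carbon C6 and to C9, which keeps its hydrogen; C2 keeps the methyl group.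

The two barriers have the same kind of zero: the separated molecules; at 1.0 kcal/mol or less a gap counts as too close to call; both kinds of energy are computed on one set of geometries, optimised at B3LYP-D3(BJ)/def2-SVP, with the harmonic frequencies from there; the numbers compared are barriers at B3LYP-D3(BJ)/def2-SVP in the gas phase; a zero-point-corrected energy holds the electronic energy and the zero-point energy of the harmonic vibrations.

In electronic energy one finds a barrier of 16.8 kcal/mol for the bromo member and of 9.5 kcal/mol for the methoxy member, a gap of 7.3 kcal/mol with the methoxy member as the lower.

The bromo member comes to a barrier of 17.1 kcal/mol in the zero-point-corrected energy, the methoxy member to one of 10.1 kcal/mol: the two lie 7.0 kcal/mol apart, and the methoxy member has the lower barrier.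

Between electronic energy and the zero-point-corrected energy the two barriers move by +0.3 kcal/mol (the bromo member) and +0.6 kcal/mol (the methoxy member); with its sign, as the methoxy member's barrier less the bromo member's, the gap reads -7.3 kcal/mol and then -7.0 kcal/mol: a move of 0.3 kcal/mol.

Among 60 counted pairs that 53 reactions of the class form, the sizes of the moves have these medians: 0.4 kcal/mol for a barrier, 0.2 kcal/mol for a gap; for eight of ten gaps the move is 0.4 kcal/mol or less; among the 50 pairs with a called gap in electronic energy the order is the same in the zero-point-corrected energy for 47, the other way round for none and too close to call for 3; this pair is among those counted.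

Where a further pair of the class comes in, the gap in the zero-point-corrected energy is usually found within 0.4 kcal/mol of the gap in electronic energy; a barrier by itself moves by 0.4 kcal/mol in the median, at least twice as far as a gap (0.2 kcal/mol); how true the harmonic treatment is lies outside these numbers.

For this pair the gap's move is 0.3 kcal/mol: within the 0.4 kcal/mol that covers eight cases of ten; and the order stands: the lower barrier is the methoxy member's in electronic energy and in the zero-point-corrected energy.

How often such an estimate holds was counted on some computed cases of the class; for further cases it may hold less often.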